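`FC(F)(F)[C:5]#[N+:9][S-:3].CC[C:2]#[C:1]C(=O)OC`

A trifluoromethyl group sits on C5 of `FC(F)(F)[C:5]#[N+:9][S-:3]`, a nitrile sulfide whose chain of reacting atoms runs from C5 through N9 to the terminal S3, with the formal positive charge on N9 and the formal negative charge on S3. Neither N9 nor S3 bears a substituent. The second reactant, `CC[C:2]#[C:1]C(=O)OC`, is an internal alkyne with two different ends: C1 bears the ester group, a methyl ester, and C2 bears an ethyl group. Neither alkyne carbon carries a hydrogen.

Each end of the three-atom chain meets one end of the alkyne. In the reaction as drawn, C5-C1 forms and S3-C2 forms, so two new bonds link the reactants and a ring closes. The drawn triple bonds C5-N9 and C1-C2 both end up as bonds of that ring. No atom is lost from either reactant.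

The product, `CC[c:2]1[s:3][n:9][c:5](C(F)(F)F)[c:1]1C(=O)OC`, is an isothiazole, a ring of five atoms, and it carries no formal charges. Going round the ring from sulfur, S3 is bonded to N9 and to C2; C2 carries the ethyl group; its neighbour C1 carries the ester group; and C5 carries the trifluoromethyl group and is bonded to N9. The ethyl group thus stands on the ring carbon next to sulfur, the trifluoromethyl group on the ring carbon next to nitrogen, and the ester group on the carbon between them. Each group stays on the carbon that bore it in the reactant, and none of the three has a bond that changes as drawn.

A card of this reaction's class is counted over 39 reactions that we have computed ourselves, each with a path that joins its two ends; each is, as drawn, a 1,3-dipolar cycloaddition of a nitrile sulfide to an alkyne; all of them pair a nitrile sulfide with an internal alkyne, and vary in the group on the nitrile sulfide's carbon and in the group on the beta carbon of the alkynoate. A barrier counts from the separated molecules; all energies are electronic, at ωB97M-V/def2-TZVP//B3LYP-D3(BJ)/def2-SVP in the gas phase. The card's median barrier is 5.6 kcal/mol, and eight of ten of its barriers lie between 2.6 kcal/mol and 9.3 kcal/mol. The card's test on itself: each member is left out in turn and given the median of the others; the mean absolute error is 2.5 kcal/mol, and 44% of the estimates lie within two kcal/mol. Made without this reaction, the estimate is 5.7 kcal/mol. Its calculated barrier is 5.6 kcal/mol. That lies inside the span of the card's middle eight tenths. At 0.1 kcal/mol too high, the estimate's miss is smaller than the card's mean error of 2.5 kcal/mol. At the saddle point, C5-C1 measures 2.30 Å to 2.51 Å in eight of ten of the card's reactions, 2.42 Å by the card's estimate and 2.35 Å in the calculation; S3-C2 measures 2.61 Å to 2.88 Å in eight of ten of the card's reactions, 2.70 Å by the card's estimate and 2.80 Å in the calculation. By how far its bonds have changed, this is an early transition state.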